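In `[H]/[O+:2]=[C-:8]/[CH:5](O)[CH:1]=O` the carbon C8 carries a formal negative charge and is drawn with a double bond to O2, which bears a hydrogen and a formal positive charge. Its only carbon neighbour is C5. C5 holds a hydroxyl group, a hydrogen and the aldehyde carbon C1.

What has to change to reach `O=[CH:1]/[C:8]([OH:2])=[CH:5]/O`? In the product the aldehyde carbon sits on C8 and is gone from C5. C8-C1 forms and C5-C1 breaks, so the formyl group moves from one carbon to its neighbour. As drawn, C8-O2 drops to a single bond and leaves a plain hydroxyl group on C8. C5-C8 rises to a double bond. The formal charges of the starting structure are absent from the product.

Which atoms are tied up at the saddle point? C1, C5 and C8 form a three-membered ring of reacting atoms there, with C1 between the carbon it leaves and the carbon it joins. O2 stands outside that ring, and so does the changing bond C8-O2.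

Where do the geometries come from? The saddle point and the minima on both sides were optimised at B3LYP-D3(BJ)/def2-SVP. Each other level is a single point on those structures.

How high is the barrier for the shift of the formyl group, and how does the number differ between levels? A convention comes before any energy: what follows is electronic energy at B3LYP-D3(BJ)/def2-SVP in the gas phase wherever nothing else is named, with each barrier counted from the minimum at the reactant end of the path.

For the barriers, on the geometries optimised at B3LYP-D3(BJ)/def2-SVP, the saddle point's and those of the minima on both sides, the barrier in electronic energy above the minimum at the reactant end of the path in the gas phase comes to 8.1 kcal/mol at B3LYP-D3(BJ)/def2-SVP, 8.2 kcal/mol at B3LYP/def2-SVP and 10.5 kcal/mol at ωB97M-V/def2-TZVP.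

And the energy of reaction? At the geometry's own level the step has a -59.5 kcal/mol reaction energy in electronic energy between the minima at the two ends of the path at B3LYP-D3(BJ)/def2-SVP in the gas phase. With the dispersion term left out the calculation gives a -59.3 kcal/mol reaction energy in electronic energy between the minima at the two ends of the path at B3LYP/def2-SVP//B3LYP-D3(BJ)/def2-SVP in the gas phase. The third level yields a -53.0 kcal/mol reaction energy in electronic energy between the minima at the two ends of the path at ωB97M-V/def2-TZVP//B3LYP-D3(BJ)/def2-SVP in the gas phase.

What does the dispersion term do to the barrier? Here, at B3LYP-D3(BJ)/def2-SVP, in electronic energy, the D3(BJ) dispersion term moves the barrier, counted from the minimum at the reactant end of the path, by 0.1 kcal/mol, which counts as about the same.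

What remains is the shift for the third level: going from B3LYP-D3(BJ)/def2-SVP to ωB97M-V/def2-TZVP//B3LYP-D3(BJ)/def2-SVP, in electronic energy in the gas phase, raises the barrier, counted from the minimum at the reactant end of the path, by 2.5 kcal/mol.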